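Today we take one saddle point and look at it through several levels. Here is the step: `C[C:8]1=[N+:2]([O-:6])CCC1.C[C:4]([N+](=O)[O-])=[CH2:5]>>C[C@:8]12CCC[N:2]1[O:6][C@:4](C)([N+](=O)[O-])[CH2:5]2`. Two bonds have to be made, C8-C5 and O6-C4. What has to give way for them? C8-N2 drops to a single bond and C5-C4 drops to a single bond, and no bond is broken outright in the drawing.

The step drawn here, read from left to right, is a 1,3-dipolar cycloaddition of a nitrone to an alkene.

Now read the partners off the structures, as you can with nothing but a pencil. On the left you have a five-membered ring: C8 carries a methyl group and is double-bonded to N2, N2 carries O6 and the positive charge, O6 carries the negative charge, and three methylene groups close the ring from N2 back to C8. The partner has C4 with a methyl group and a nitro group, double-bonded to the methylene end C5. Where do the new bonds lead? C5 joins C8 and O6 joins C4, and on the right two rings share C8 and N2.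

At the saddle point the reacting atoms form a ring of five atoms, and the shape is exo. That saddle point and the minima on both sides were optimised at B3LYP-D3(BJ)/def2-SVP, and every other level you meet today is a single point on those geometries. So what is open? How high is the barrier, what does the whole step come to, and what does each of the other levels give?

One convention before any number: unless something else is named, an energy here is an electronic energy at B3LYP-D3(BJ)/def2-SVP in the gas phase and a barrier is counted from the separated molecules. How high, then? The calculation gives a 4.0 kcal/mol barrier in electronic energy above the separated molecules at B3LYP-D3(BJ)/def2-SVP in the gas phase. For the whole step you have a reaction energy of -29.7 kcal/mol in electronic energy between the separate, relaxed molecules of the two sides at B3LYP-D3(BJ)/def2-SVP in the gas phase.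

Take the dispersion term out and keep the basis set. Here you read a 13.9 kcal/mol barrier in electronic energy above the separated molecules at B3LYP/def2-SVP//B3LYP-D3(BJ)/def2-SVP in the gas phase. The whole step comes to a reaction energy of -20.8 kcal/mol in electronic energy between the separate, relaxed molecules of the two sides at B3LYP/def2-SVP//B3LYP-D3(BJ)/def2-SVP in the gas phase. As for that term, at B3LYP-D3(BJ)/def2-SVP, in electronic energy, the D3(BJ) dispersion term lowers the barrier, counted from the separated molecules, by 9.9 kcal/mol.

Next, change the basis set, still with the dispersion term left out. That brings you to a 14.6 kcal/mol barrier in electronic energy above the separated molecules at B3LYP/6-31G(d)//B3LYP-D3(BJ)/def2-SVP in the gas phase. The whole step stands at a reaction energy of -21.4 kcal/mol in electronic energy between the separate, relaxed molecules of the two sides at B3LYP/6-31G(d)//B3LYP-D3(BJ)/def2-SVP in the gas phase. And the shift? With B3LYP-D3(BJ)/def2-SVP as the reference, B3LYP/6-31G(d)//B3LYP-D3(BJ)/def2-SVP gives a barrier, counted from the separated molecules, that is 10.6 kcal/mol higher, in electronic energy in the gas phase.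

Last comes a level with a functional and a basis set of its own. What does it give? You find a 10.7 kcal/mol barrier in electronic energy above the separated molecules at ωB97M-V/def2-TZVP//B3LYP-D3(BJ)/def2-SVP in the gas phase. For the whole step there is a reaction energy of -35.2 kcal/mol in electronic energy between the separate, relaxed molecules of the two sides at ωB97M-V/def2-TZVP//B3LYP-D3(BJ)/def2-SVP in the gas phase. And the shift here? With B3LYP-D3(BJ)/def2-SVP as the reference, ωB97M-V/def2-TZVP//B3LYP-D3(BJ)/def2-SVP gives a barrier, counted from the separated molecules, that is 6.7 kcal/mol higher, in electronic energy in the gas phase.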